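The forecaster saw the structures and the bonds that change, and it saw no number of the calculation. The step as drawn is `[NH2+:5](CCC)[C@@]([O-:9])(OCC(F)(F)F)c1c(c2C(O[C@H](C)[C@@H](C)c2c(C)c1O)=O)O.c1[nH:1][c:6](=[O:10])ccc1>>c1(C)c(O)c(c(O)c2c1[C@@H]([C@@H](C)OC2=O)C)[C@@]([NH:5]CCC)(OCC(F)(F)F)[OH:9].c1[n:1][c:6]([OH:10])ccc1`.

The change drawn is a proton relay through 2-pyridone that turns a zwitterionic tetrahedral adduct into the neutral one.

What can be read off the drawing? The tetrahedral carbon carries N5, O9, the trifluoroethoxy group and the aryl ring. N5 bears the propyl group and H5, with a positive formal charge, and O9 bears a negative formal charge. In the pyridone, H1 sits on N1 and O10 sits on C6. Bonds O9-H1 and H5-O10 form, and bonds N5-H5 and N1-H1 break.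

What barrier would the structures suggest? The forecaster reasoned that the charge-separated reactant should be very unstable in the gas phase. It reasoned that O9 should remain a strong base and that N5 should be a rather acidic ammonium. It expected only a small electronic barrier to remain. The forecaster reasoned that the loss of zero-point energy in the transferring modes should bring the free energy barrier down further.

And what would the highest point look like? The forecaster expected the transfer of H1 to O9 to come first. It reasoned that this should make O10 strongly basic and that O10 should then pull H5 from N5 almost at once. The forecaster pictured H5 at the highest point as only moderately stretched from N5 and clearly closer to N5 than to O10.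

How high is the saddle point? Behind both geometries and energies stands a neural network potential, OrbMol v2. Numbers mean gas-phase free energy (low modes after Grimme, 1 atm and 298 K), counted from the minimum at the start of the path; at the reactant end the molecules lie together as a single complex. For the step as a whole the calculation gives a reaction energy that comes to 3.5 kcal/mol from the first minimum to the last, with the products together as one complex. The climb comes out as a barrier of 5.2 kcal/mol. The blind guess of 2.5 kcal/mol for the barrier turned out 2.7 kcal/mol too low. A single arrangement and conformer of the partners was followed, and a lower one is not ruled out.

Where does H1 stand at the transition state? The reactant has N1-H1 of length 1.04 Å at the path's reactant end, and the optimised transition state has N1-H1 measuring 1.46 Å in the transition structure. On the oxygen side, the transition state has an O9-H1 length of 1.08 Å in the transition structure, and the product has an O9-H1 separation of 1.00 Å at the product end of the path.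

How do the bond orders read there? GFN2-xTB provided the Wiberg bond orders. The two bonds to H1 show an O9-H1 bond order of 0.60 at the saddle point and an N1-H1 bond order of 0.25. The two bonds to H5 show an N5-H5 bond order of 0.57 and an H5-O10 bond order of 0.31. In the pyridone ring's partner oxygen, the computation gives an O10-C6 bond order of 1.33.

Where does H5 stand? The reactant has an N5-H5 separation of 1.04 Å at the reactant end of the path, and the saddle point has N5-H5 at 1.18 Å in the transition structure. The guess of 1.15 Å for N5-H5 proved 0.03 Å too short.

The last distance belongs to O10. The product has H5-O10 measuring 1.00 Å at the product end of the path, and the saddle point has an H5-O10 distance of 1.34 Å at the transition state. The forecast of 1.42 Å for H5-O10 came out 0.08 Å too long. The potential aims to copy ωB97M-V with def2-TZVPD. A shift fitted to DFT on like steps lowered the energy of the saddle point by three tenths of a kcal/mol. Not drawn is a hydrogen bond at all three points, from a hydroxyl hydrogen of the substrate to O9. A hydrogen bond that is not drawn joins a hydrogen on nitrogen of the substrate to a hydroxyl oxygen of the substrate at the start and at the saddle point.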